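Exam question: what is the barrier of the step `C[C@@H:7]1[CH2:4][C:5](Br)=[N:2]1>>C/[CH:7]=[N:2]/[C:5](Br)=[CH2:4]`, given that one saddle point can be quoted as several numbers?

C4-C7 breaks. C4-C5 rises to a double bond. N2-C7 rises to a double bond. C5-N2 drops to a single bond. The bromine stays on C5 and the methyl group stays on C7. The reactant is a four-membered ring and the product is an open chain. The step drawn here, read from left to right, is a four-electron ring opening of a 1-azetine.

Three things are open. How high does the saddle point stand above the reactant? Does that height change from one kind of energy to the next? And does it change when the same geometries go to another level of theory?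

Here the level is ωB97M-V/def2-TZVP//B3LYP-D3(BJ)/def2-SVP in the gas phase and the energies are given in electronic energy, unless something else is named; a barrier is counted from the reactant at its lowest located minimum. For the height itself, the step has a barrier in electronic energy above the reactant at its lowest located minimum at ωB97M-V/def2-TZVP//B3LYP-D3(BJ)/def2-SVP in the gas phase that comes to 35.6 kcal/mol.

Now the kinds of energy, one at a time. Zero-point energy is the next kind, and with it the step shows a barrier in electronic energy with zero-point energy above the reactant at its lowest located minimum at ωB97M-V/def2-TZVP//B3LYP-D3(BJ)/def2-SVP in the gas phase that comes to 33.4 kcal/mol. Going from electronic energy to electronic energy with zero-point energy at B3LYP-D3(BJ)/def2-SVP in the gas phase lowers the barrier, counted from the reactant at its lowest located minimum, by 2.2 kcal/mol. Enthalpy comes next, with a barrier in enthalpy above the reactant at its lowest located minimum at ωB97M-V/def2-TZVP//B3LYP-D3(BJ)/def2-SVP in the gas phase that comes to 33.6 kcal/mol. Going from electronic energy to enthalpy at B3LYP-D3(BJ)/def2-SVP in the gas phase lowers the barrier, counted from the reactant at its lowest located minimum, by 2.0 kcal/mol. Free energy, taken with harmonic vibrations, yields a barrier in free energy (harmonic, 1 atm) above the reactant at its lowest located minimum at ωB97M-V/def2-TZVP//B3LYP-D3(BJ)/def2-SVP in the gas phase that comes to 33.1 kcal/mol. Going from electronic energy to free energy (harmonic, 1 atm) at B3LYP-D3(BJ)/def2-SVP in the gas phase lowers the barrier, counted from the reactant at its lowest located minimum, by 2.5 kcal/mol. With the low modes treated after Grimme, the calculation places a barrier in free energy (low modes after Grimme, 1 atm) above the reactant at its lowest located minimum at ωB97M-V/def2-TZVP//B3LYP-D3(BJ)/def2-SVP in the gas phase that comes to 33.1 kcal/mol. Going from electronic energy to free energy (low modes after Grimme, 1 atm) at B3LYP-D3(BJ)/def2-SVP in the gas phase lowers the barrier, counted from the reactant at its lowest located minimum, by 2.5 kcal/mol.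

The standard state of a free energy fixes the reference to which every species is referred, and for dissolved species that reference is a concentration. On the molar state, the harmonic free energy shows a barrier in free energy (harmonic, 1 M) above the reactant at its lowest located minimum at ωB97M-V/def2-TZVP//B3LYP-D3(BJ)/def2-SVP in the gas phase that comes to 33.1 kcal/mol. Going from electronic energy to free energy (harmonic, 1 M) at B3LYP-D3(BJ)/def2-SVP in the gas phase lowers the barrier, counted from the reactant at its lowest located minimum, by 2.5 kcal/mol. The low-mode free energy on that state shows a barrier in free energy (low modes after Grimme, 1 M) above the reactant at its lowest located minimum at ωB97M-V/def2-TZVP//B3LYP-D3(BJ)/def2-SVP in the gas phase that comes to 33.1 kcal/mol. Going from electronic energy to free energy (low modes after Grimme, 1 M) at B3LYP-D3(BJ)/def2-SVP in the gas phase lowers the barrier, counted from the reactant at its lowest located minimum, by 2.5 kcal/mol.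

The last question keeps the geometries as they are. The barrier in electronic energy above the reactant at its lowest located minimum in the gas phase, always with the saddle point and the minima on both sides as optimised at B3LYP-D3(BJ)/def2-SVP, comes to 32.7 kcal/mol at B3LYP-D3(BJ)/def2-SVP, 33.5 kcal/mol at B3LYP/6-31G(d), 34.5 kcal/mol at PBE0-D3(BJ)/def2-TZVP, 36.6 kcal/mol at ωB97X-D/def2-TZVP and 35.6 kcal/mol at ωB97M-V/def2-TZVP. Each level can also be set against the level of the geometries. In electronic energy in the gas phase, the change from B3LYP-D3(BJ)/def2-SVP to B3LYP/6-31G(d)//B3LYP-D3(BJ)/def2-SVP moves the barrier, counted from the reactant at its lowest located minimum, by 0.8 kcal/mol, which counts as about the same. In electronic energy in the gas phase, the change from B3LYP-D3(BJ)/def2-SVP to PBE0-D3(BJ)/def2-TZVP//B3LYP-D3(BJ)/def2-SVP raises the barrier, counted from the reactant at its lowest located minimum, by 1.8 kcal/mol. In electronic energy in the gas phase, the change from B3LYP-D3(BJ)/def2-SVP to ωB97X-D/def2-TZVP//B3LYP-D3(BJ)/def2-SVP raises the barrier, counted from the reactant at its lowest located minimum, by 3.9 kcal/mol.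

The step leads to the open chain. It shows a -3.8 kcal/mol reaction energy in electronic energy between the minima at the two ends of the path at B3LYP-D3(BJ)/def2-SVP in the gas phase. It also shows a -0.3 kcal/mol reaction energy in electronic energy between the minima at the two ends of the path at ωB97M-V/def2-TZVP//B3LYP-D3(BJ)/def2-SVP in the gas phase.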